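How high is the barrier of this step, and how far does that number depend on the calculation behind it?

Let us begin with the drawing and with the groups that sit on and next to the reacting atoms: `Cl[C:3]#[N+:1][O-:7].O=C1C=CC(=O)[CH:5]=[C:6]1Cl>>O=C1C=CC(=O)[C@@H:5]2[C:3](Cl)=[N:1][O:7][C@:6]12Cl`.

As drawn, from left to right, this step is a 1,3-dipolar cycloaddition of a nitrile oxide to an alkene.

Take the nitrile oxide first. It is a chain of four atoms: chlorine, C3, N1 and O7. C3 bears the chlorine and is joined to N1 by a triple bond. N1 carries the formal positive charge, and O7, at the end of the chain, carries the formal negative charge.

The other partner is a chlorobenzoquinone, a six-membered ring with two carbonyl groups para to each other and two carbon-carbon double bonds. The reacting double bond is C5-C6. C6 bears a chlorine and C5 a hydrogen, and each of these two atoms stands directly next to a carbonyl carbon. The second double bond of the ring lies between two unlabelled carbons, each with its hydrogen, and it is drawn the same on both sides of the arrow.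

Now the changes. Two bonds form, C3-C5 and O7-C6, so the chlorine-bearing carbon of the quinone ends up bound to oxygen and the hydrogen-bearing one to carbon. C5-C6 drops to a single bond, and C3-N1 goes from a triple bond to a double bond as drawn.

The product holds a new ring, running through C3, N1, O7, C6 and C5, and fused to the six-membered ring along C5-C6. C3 now bears its chlorine and a double bond to N1, C5 bears its hydrogen and C3, C6 bears its chlorine and O7, and N1 and O7 carry no formal charge.

Electronic energies in the gas phase, barriers from the complex of the two partners; both levels on geometries from B3LYP-D3(BJ)/def2-SVP. The two molecules first bind to a complex that lies 5.9 kcal/mol below them at M06-2X/def2-TZVP; from the separated molecules the saddle point stands at 10.4 kcal/mol: the barriers here count from the complex, where the climb starts.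

-3.5 kcal/mol: by so much this step's barrier moves from M06-2X/def2-TZVP, 16.3 kcal/mol, to ωB97M-V/def2-TZVP, 12.8 kcal/mol. Its class, 1,474 steps computed alike, has a median of -2.7 kcal/mol for that change, with eight of ten from -3.3 kcal/mol to -1.8 kcal/mol: this step lies under the lower end of that span. Add the class's median to a barrier at M06-2X/def2-TZVP: in eight of ten or more of these steps the sum lay within 0.9 kcal/mol of the barrier at ωB97M-V/def2-TZVP; on a next step of the class allow for as much. For this step too the sum came within the allowance: 13.6 kcal/mol, 0.8 kcal/mol from its barrier at ωB97M-V/def2-TZVP; that allowance is the span's longer side: a step can lie beyond the nearer end of the span and within the allowance; taken as it is, the barrier at M06-2X/def2-TZVP misses that at ωB97M-V/def2-TZVP by 3.5 kcal/mol; this step is one of the 1,474 steps counted.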